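`COc1ccc([C:7]#[N+:5][N-:8]/[CH:9]=[N:3]/C)cc1`

Notes for later: one ring closure, five versions.

The one position that varies is the group on C7, and five groups are tried there: 4-methoxyphenyl, 3-pyridyl, 2-furyl, pentafluorophenyl and trifluoromethyl. Everything else in the molecule stays put from member to member. The 4-methoxyphenyl case serves as the drawing to think with: `COc1ccc([C:7]#[N+:5][N-:8]/[CH:9]=[N:3]/C)cc1>>COc1ccc(-[c:7]2[n:3](C)[cH:9][n:8][n:5]2)cc1`.

Walk along the open chain of `COc1ccc([C:7]#[N+:5][N-:8]/[CH:9]=[N:3]/C)cc1`. C7 is triple-bonded to N5, and N5 carries a formal plus charge. N5 is bonded to N8, which carries a formal minus charge. N8 is bonded to C9, C9 is double-bonded to N3, and N3 carries a methyl group. The two ends of this chain are C7 and N3, and once they are joined, a ring closes. One bond forms, C7-N3, and as drawn none breaks. The product `COc1ccc(-[c:7]2[n:5][n:8][cH:9][n:3]2C)cc1` has a five-membered ring of three nitrogens and two carbons. Writing that ring with alternating bonds, N8-C9 rises to a double bond and C9-N3 drops to a single bond. C7-N5, drawn triple in the reactant, ends up as a ring bond.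

Now what differs. In every member the group is attached through a carbon, and that carbon is bonded directly to C7, one of the two atoms that the new bond joins. The N3 end carries the same methyl group throughout. Four of the five put a ring on C7. The 4-methoxyphenyl and pentafluorophenyl groups are both six-membered rings of carbon atoms. The first has its methoxy group on the ring carbon opposite the one attached to C7. The second, `C/[N:3]=[CH:9]/[N-:8][N+:5]#[C:7]c1c(F)c(F)c(F)c(F)c1F`, has fluorine on all five remaining ring carbons, and two of those fluorines stand three bonds from C7. The other two rings each hold a heteroatom. The 3-pyridyl ring is six-membered, with its nitrogen two bonds from the attachment carbon. The 2-furyl ring is five-membered, with its oxygen bonded directly to the attachment carbon. The trifluoromethyl group has no ring at all: in `C/[N:3]=[CH:9]/[N-:8][N+:5]#[C:7]C(F)(F)F`, C7 bears one carbon with three fluorines, each of them two bonds from C7. That gives a second way of sorting: two groups with fluorine, two rings with a heteroatom, and the methoxy-bearing ring on its own.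

Open questions for this series. How high is the climb to the saddle point, and how much does that height move as the group on C7 changes? What else moves from member to member: the energy of the whole closure, the gap between C7 and N3 at the saddle point, the charges on those two atoms?

The height of the climb comes next. Unless something else is named, an energy here is an electronic energy at ωB97M-V/def2-TZVP on geometries from B3LYP-D3(BJ)/def2-SVP in the gas phase, and a barrier is counted from the minimum at the reactant end of the path. Starting with two of the six-membered rings, the barrier in electronic energy above the minimum at the reactant end of the path at ωB97M-V/def2-TZVP//B3LYP-D3(BJ)/def2-SVP in the gas phase for the 4-methoxyphenyl member, 5.0 kcal/mol, and that for the 3-pyridyl member, 4.8 kcal/mol, are about the same. Setting the 2-furyl ring beside the fluorinated ring, the barrier in electronic energy above the minimum at the reactant end of the path at ωB97M-V/def2-TZVP//B3LYP-D3(BJ)/def2-SVP in the gas phase for the 2-furyl member, 3.8 kcal/mol, and that for the pentafluorophenyl member, 4.8 kcal/mol, are about the same. That leaves one case, where the climb comes out as a 5.0 kcal/mol barrier in electronic energy above the minimum at the reactant end of the path at ωB97M-V/def2-TZVP//B3LYP-D3(BJ)/def2-SVP in the gas phase for the trifluoromethyl member. All five barriers span a range of 1.2 kcal/mol between the lowest and the highest value of the barrier in electronic energy above the minimum at the reactant end of the path at ωB97M-V/def2-TZVP//B3LYP-D3(BJ)/def2-SVP in the gas phase in the series.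

A note on terms for the rest: by bond order is meant the Wiberg bond order in the IAO basis, by charge the IAO charge, at B3LYP-D3(BJ)/def2-SVP. Where on the path does the saddle point sit? In the calculation, the transition state is early in all five members.

Which other quantity changes from member to member along with the barrier? Start with the energy of the whole closure, from open chain to finished ring. In rising order of the reaction energy in electronic energy between the minima at the two ends of the path at ωB97M-V/def2-TZVP//B3LYP-D3(BJ)/def2-SVP in the gas phase: the trifluoromethyl member, -69.3 kcal/mol; the pentafluorophenyl member, -64.3 kcal/mol, and the 2-furyl member, -63.5 kcal/mol, about the same; the 3-pyridyl member, -60.7 kcal/mol, and the 4-methoxyphenyl member, -60.0 kcal/mol, about the same.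

Next quantity: the gap that the new bond has to close. The optimised structures have C7-N3 measuring 2.45 Å at the transition state of the 4-methoxyphenyl member, C7-N3 measuring 2.46 Å at the transition state of the 3-pyridyl member and C7-N3 measuring 2.47 Å at the transition state of the trifluoromethyl member. Beside these stand C7-N3 measuring 2.48 Å at the transition state of the 2-furyl member and C7-N3 measuring 2.49 Å at the transition state of the pentafluorophenyl member.

Then the charges on the two atoms being joined. What does C7 carry at the saddle point, with a different group on it each time? In rising order of the charge on C7 at the transition state: the trifluoromethyl member, -0.01 e; the 2-furyl member, 0.09 e; the pentafluorophenyl member, 0.12 e; the 3-pyridyl member, 0.15 e, and the 4-methoxyphenyl member, 0.16 e, about the same. And N3, at the other end of the new bond, with its methyl group in all five? The computed structures have N3 with a charge of -0.34 e at the transition state of the 4-methoxyphenyl member, N3 with a charge of -0.33 e at the transition state of the 3-pyridyl member and N3 with a charge of -0.32 e at the transition state of the 2-furyl member. For the two groups with fluorine, the calculation has N3 with a charge of -0.31 e at the transition state of the pentafluorophenyl member and N3 with a charge of -0.27 e at the transition state of the trifluoromethyl member.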